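`C[CH:7]([NH:9][CH:3](O)O)[CH3:6]`

Two hydroxyl groups sit on C3 and two methyl groups on C7, with N9 between those carbons, in `C[CH:7]([NH:9][CH:3](O)O)[CH3:6]>>C/[CH:7]=[NH+:9]/[C-:3](O)O.[CH4:6]`. Steps of two public data sets, computed anew, with the same pattern of forming, breaking and order-changing bonds between the same elements make up its class.

The starting molecule, `C[CH:7]([CH3:6])[NH:9][CH:3](O)O`, is a secondary amine: N9 bears one hydrogen and joins C3 to C7. Beside its two hydroxyl groups, C3 carries the hydrogen H3. Beside its two methyl groups, one of which is C6, C7 carries one hydrogen. As drawn, this molecule has no ring and no formal charge, and neither product has a ring.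

Two bonds break and one forms. C3-H3 breaks, C7-C6 breaks, and C6-H3 forms, all in the same step. H3 leaves C3 and ends on the methyl carbon C6, which has left C7. That hydrogen and that methyl group depart as one molecule, methane, `C`. C7-N9 rises to a double bond. Both oxygens stay on C3 with their hydrogens, and the remaining methyl group stays on C7.

The other product, `C/[CH:7]=[NH+:9]/[C-:3](O)O`, has a new carbon-nitrogen double bond between C7 and N9. N9 keeps its hydrogen and now bears a formal positive charge. C3 now bears a formal negative charge, and its neighbours are the two hydroxyl groups and N9. C7 now carries its one hydrogen, one methyl group and the double bond to N9. The two formal charges sit on neighbouring atoms, N9 and C3, and the molecule as drawn is neutral overall.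

Barriers from the minimum at the reactant end of the path, in electronic energy, in the gas phase, on geometries optimised at B3LYP-D3(BJ)/def2-SVP. -0.3 kcal/mol: by so much this step's barrier moves from B3LYP/def2-SVP, 79.8 kcal/mol, to B3LYP-D3(BJ)/def2-SVP, 79.5 kcal/mol. Among the 48 steps of its class computed alike the median move is -0.2 kcal/mol; between -0.7 kcal/mol and +0.2 kcal/mol lie eight of ten: this step lies inside that span. A small median move, -0.2 kcal/mol: what counts on a next step of this class computed alike is the allowance, 0.5 kcal/mol around the barrier at B3LYP/def2-SVP with the median added: it held in eight of ten or more of these steps. For this step the sum is 79.6 kcal/mol and the barrier at B3LYP-D3(BJ)/def2-SVP 79.5 kcal/mol: 0.1 kcal/mol apart, within the allowance; taken as it is, the barrier at B3LYP/def2-SVP misses that at B3LYP-D3(BJ)/def2-SVP by 0.3 kcal/mol; this step is one of the 48 steps counted. On the same geometries the more reliable ωB97M-V/def2-TZVP gives this step a barrier of 88.3 kcal/mol.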